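`C/[N+:7]([CH2-:4])=[CH:8]/[C:6](C)=O.NC(=O)[CH:3]=[CH2:9]`

On seeing the structures the forecaster thought at once of the acetyl group on the ylide, which should steady the ylide and make the barrier somewhat higher than for a bare one. What about the other molecule? The forecaster reasoned that the amide group on the alkene should pull the other way and lower the barrier. Then the forecaster guessed a figure for the climb above the complex of the two molecules. Now ask what the top of that climb would look like. The forecaster pictured a downhill surface for this step, so the transition state should come early, with both forming bonds still long. Which of the two bonds should be the shorter one there? The forecaster judged that C8-C9 would be slightly shorter than C4-C3. It reasoned that C9 was the bare electrophilic end of the alkene and that C3 carried the amide group.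

As drawn, from left to right, this step is a 1,3-dipolar cycloaddition of an azomethine ylide to an alkene.

Now turn to the drawing and read off what you can. C3 bears the amide group, C8 bears the acetyl group and N7 bears the methyl group. C4 joins C3 and C8 joins C9, so a ring closes through N7. Count round the product as drawn and you find a five-membered ring with one nitrogen in it. To give the two molecules their names: partner A is `[CH2-:4]/[N+:7](C)=[CH:8]\[C:6](C)=O`, which bears C4, C6, N7 and C8, and partner B is `[CH2:9]=[CH:3]C(N)=O`, which bears C3 and C9. What kind of path connects them in the calculation? The path has a single stage.

Start with the geometry, since that is where you can check a picture most directly. The optimised saddle point has a C8-C9 distance of 2.46 Å at the transition state. The forecast of 2.22 Å for C8-C9 came out 0.24 Å too short. Now the second forming bond: the same structure has a C4-C3 distance of 2.21 Å. The forecast of 2.32 Å for C4-C3 came out 0.11 Å too long, which counts as a hit. But the guess that C8-C9 would be the shorter of the two forming bonds does not hold. For scale, the path ends with a C8-C9 distance of 1.55 Å at the product end of the path and a C4-C3 distance of 1.56 Å.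

Lengths alone leave you short of a measure of progress, so bring in the electrons. Fix the convention here: bond orders are Wiberg bond orders in the IAO basis and charges are IAO charges, at B3LYP-D3(BJ)/def2-SVP. How far have the two forming bonds come? The computed structure carries a C8-C9 bond order of 0.26 at the transition state and a C4-C3 bond order of 0.36. Around them you see a C9-C3 bond order of 1.54, a C8-C6 bond order of 1.18 and a C4-N7 bond order of 1.35. C8-C9 has made 24% of its change in bond order, and C4-C3 has made 36% of its change in bond order. On average the two forming bonds stand at 30% of their change in bond order. As for the place of the saddle point along the path, the blind forecast that the transition state would be early holds: the transition state is early.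

What do the frontier orbitals of the separate partners look like? Partner A has the HOMO of partner A at -5.2 eV at B3LYP-D3(BJ)/def2-SVP and the LUMO of partner A at -1.3 eV at B3LYP-D3(BJ)/def2-SVP. Partner B has the HOMO of partner B at -6.9 eV at B3LYP-D3(BJ)/def2-SVP and the LUMO of partner B at -1.2 eV at B3LYP-D3(BJ)/def2-SVP. The gap from the HOMO of partner B to the LUMO of partner A at B3LYP-D3(BJ)/def2-SVP, 5.7 eV, is larger than the gap from the HOMO of partner A to the LUMO of partner B at B3LYP-D3(BJ)/def2-SVP, 4.0 eV. And where has the charge gone by the top of the path? Partner A has given up 0.11 e of charge at the transition state, and partner B has taken up 0.11 e of charge at the transition state.

Energies come next, and you need their ground rules: energies are given in electronic energy at ωB97M-V/def2-TZVP//B3LYP-D3(BJ)/def2-SVP in the gas phase, unless something else is named, and a barrier is counted from the complex of the two partners. What does it cost to bring each partner into shape? Partner A needs 11.0 kcal/mol of electronic energy to distort partner A into its transition-state shape at B3LYP-D3(BJ)/def2-SVP in the gas phase. Partner B needs 8.3 kcal/mol of electronic energy to distort partner B into its transition-state shape at B3LYP-D3(BJ)/def2-SVP in the gas phase. Against those two costs the calculation sets an electronic interaction energy of -25.6 kcal/mol between the two distorted partners at the transition state at B3LYP-D3(BJ)/def2-SVP in the gas phase. For the step as a whole you get a -47.8 kcal/mol reaction energy in electronic energy between the minima at the two ends of the path at ωB97M-V/def2-TZVP//B3LYP-D3(BJ)/def2-SVP in the gas phase. So how high is the climb? The calculation gives a barrier in electronic energy above the complex of the two partners at ωB97M-V/def2-TZVP//B3LYP-D3(BJ)/def2-SVP in the gas phase that comes to 8.4 kcal/mol. The blind forecast of 9.0 kcal/mol for the barrier in electronic energy above the complex of the two partners at ωB97M-V/def2-TZVP//B3LYP-D3(BJ)/def2-SVP in the gas phase came out 0.6 kcal/mol too high, which counts as a hit. This step's numbers are for its exo transition state.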